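`FC(F)(F)c1ccc(/[CH:7]=[CH:8]/[CH2:1][SiH3:5])cc1>>FC(F)(F)c1ccc([C@@H:7]([CH:8]=[CH2:1])[SiH3:5])cc1`

`CO/[CH:7]=[CH:8]/[CH2:1][SiH3:5]>>CO[C@H:7]([CH:8]=[CH2:1])[SiH3:5]`

The two reactions drawn here belong to one class: read from left to right, each is a 1,3-silyl shift of an allylsilane. Both reactions take place on the same three-carbon chain, C1, C8 and C7: each reactant carries a silyl group, with silicon atom Si5, on the methylene carbon C1, and C7 and C8 are joined by a trans double bond. The same bonds change in each: Si5-C7 forms and Si5-C1 breaks, so the silyl group ends on the opposite end of the chain. C8-C7 drops to a single bond and C1-C8 rises to a double bond. The one group that differs stands directly on C7, the atom that takes up silicon. In the 4-(trifluoromethyl)phenyl member, C7 bears a benzene ring, bonded through one ring carbon, with a trifluoromethyl group on the ring position opposite that link. In the methoxy member, C7 bears a methoxy group, bonded through its oxygen. C8, with its one hydrogen, lies next to C7, and C1 stands at the other end of the chain from the varied group. Each product has C7 as a stereocentre carrying hydrogen, silyl, the varied group and a vinyl group made of C8 and C1, with C1 as the terminal methylene. The 4-(trifluoromethyl)phenyl member gives a benzylic silane, and the methoxy member gives a silane whose C7 carries both oxygen and silicon. Either member's barrier starts from the reactant at its lowest located minimum; gaps of 1.0 kcal/mol or less are left uncalled; both kinds of energy are computed on one set of geometries, optimised at B3LYP-D3(BJ)/def2-SVP, with the harmonic frequencies from there; the barriers are given at B3LYP-D3(BJ)/def2-SVP, in the gas phase, all of them; zero-point-corrected means that the zero-point energy of the harmonic vibrations is added to the electronic energy. The 4-(trifluoromethyl)phenyl member comes to a barrier of 47.5 kcal/mol in electronic energy, the methoxy member to one of 57.5 kcal/mol: the 4-(trifluoromethyl)phenyl member has the lower barrier, by 10.0 kcal/mol. In the zero-point-corrected energy one finds a barrier of 46.5 kcal/mol for the 4-(trifluoromethyl)phenyl member and of 56.0 kcal/mol for the methoxy member: the 4-(trifluoromethyl)phenyl member has the lower barrier, by 9.5 kcal/mol. The change from electronic energy to the zero-point-corrected energy moves the 4-(trifluoromethyl)phenyl member's barrier by -1.0 kcal/mol and the methoxy member's by -1.5 kcal/mol; with its sign, as the methoxy member's barrier less the 4-(trifluoromethyl)phenyl member's, the gap reads +10.0 kcal/mol and then +9.5 kcal/mol: a move of 0.5 kcal/mol. Taking the counted pairs of the class together, 245 pairs of 186 reactions, 1.0 kcal/mol is the median size of a barrier's move and 0.1 kcal/mol that of a gap's; eight of ten gaps move by 0.2 kcal/mol or less; 158 of the pairs have a gap that is called in electronic energy: in the zero-point-corrected energy the order is kept in 152 of these, turned round in none and too close to call in 6; the count takes in this pair too. For a further pair of this class, the estimate of the gap in the zero-point-corrected energy is the gap in electronic energy, to within 0.2 kcal/mol in eight cases of ten; against a gap's 0.1 kcal/mol, a barrier's own median move is 1.0 kcal/mol: twice as much or more; what is counted is what the change of the kind of energy does to a pair's gap, not the error of the harmonic treatment. The gap of this pair moves by 0.5 kcal/mol, which lies beyond the 0.2 kcal/mol that covers eight cases of ten; and the order stands: the lower barrier is the 4-(trifluoromethyl)phenyl member's in electronic energy and in the zero-point-corrected energy.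

How often such an estimate holds was counted on some computed cases of the class; for further cases it may hold less often.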